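At the reactant end of the path sit two molecules, with every bond still as drawn. The reaction reads `CC(=O)[N-:9][N+:5](C)=[CH2:6].C/[CH:4]=[CH:7]\C=O>>CC(=O)[N:9]1[N:5](C)[CH2:6][C@H:7](C=O)[C@@H:4]1C`. The step drawn here, read from left to right, is a 1,3-dipolar cycloaddition of an azomethine imine to an alkene.

Take the left-hand molecule. It holds a chain of three atoms: C6, N5 and N9. C6 is a methylene end, joined to N5 by a double bond. N5 carries a methyl group and a formal plus charge. N9 is bonded to N5, carries a formal minus charge and holds an acetyl group through its carbonyl carbon.

Now the right-hand molecule. C4 and C7 are joined by a double bond. C4 carries a methyl group and C7 a formyl group, and these two groups stand cis as drawn.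

Reading across the arrow, the two ends of the chain meet the two alkene carbons. C6 bonds to C7 and N9 bonds to C4, so two bonds form: C6-C7 and N9-C4. C6-N5 drops to a single bond, and C7-C4 drops to a single bond. The product as drawn has a five-membered ring with two neighbouring nitrogens. Walking round it from N9, one passes N5, C6, C7 and C4, then returns to N9. The acetyl group stays on N9, one methyl group stays on N5, the formyl group stays on C7 and the other methyl group stays on C4.

Planning this step, I want to know where the transition state lies, how far the bonds have come there and how high it stands. Unless something else is named, barriers are counted from the complex of the two partners and given in electronic energy, in the gas phase, at B3LYP-D3(BJ)/def2-SVP. By bond order is meant the Wiberg bond order in the IAO basis.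

Where does the transition state lie? The transition state lies at 49% of the stretch of the path in which the bonds change. The two new bonds are the ones to read at that point, C6-C7 and N9-C4: at 49% of the stretch of the path in which the bonds change, the electronic energy at B3LYP-D3(BJ)/def2-SVP in the gas phase is 6.7 kcal/mol above the complex of the two partners, with C6-C7 at 2.42 Å (bond order 0.24), N9-C4 at 2.07 Å (0.40). The formyl group on C7 is the reference group for the shape, and the transition state is endo and s-cis.

How far have the bond changes come at the transition state? Judged by how far the bond changes have come at the transition state, 33% on average (under 40% early, over 60% late), the transition state is early; the per cent of the stretch says where it lies on the way, which is another measure.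

How high is the climb to it? The calculation gives a barrier that comes to 6.7 kcal/mol above the complex of the two partners, in electronic energy at B3LYP-D3(BJ)/def2-SVP in the gas phase, and beside it stands a barrier that comes to 8.5 kcal/mol above the complex of the two partners, in electronic energy at ωB97M-V/def2-TZVP//B3LYP-D3(BJ)/def2-SVP in the gas phase.

Along the path the bonds change in one stage.

Past the transition state, what do C6-C7 and N9-C4 show? At 76% of the stretch of the path in which the bonds change, the electronic energy at B3LYP-D3(BJ)/def2-SVP in the gas phase is 3.7 kcal/mol below the complex of the two partners, with C6-C7 at 2.07 Å (bond order 0.58), N9-C4 at 1.73 Å (0.76).

From the point at 76% of that stretch the energy has 26.5 kcal/mol yet to fall to the minimum at the product end of the path. The step has a -30.2 kcal/mol reaction energy between the minima at the two ends of the path, in electronic energy at B3LYP-D3(BJ)/def2-SVP in the gas phase.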